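Let us begin with what the forecaster could see, and what not. It had the two drawn structures, the list of bonds that change, the level and the medium. It had no number from the calculation. We put the same things on the board: the reactant `C/[CH:1]=[CH:8]\[CH:4](O)[NH:9]C` and the product `C[CH:1](/[CH:8]=[CH:4]/O)[NH:9]C`.

We read the drawing. In the reactant N9 is bonded to C4, and C4 also carries the hydroxyl group. C1 carries a methyl group and is doubly bonded to C8. In the product N9 sits on C1, and C4 keeps its hydroxyl group. The bond C4-N9 breaks and the bond N9-C1 forms. C8-C1 drops to a single bond, and C4-C8 rises to a double bond. The reacting atoms N9, C1, C8 and C4 close a ring of four atoms at the transition state.

Now the forecast. The forecaster pictured a single transition state with N9 bridging C1 and C4. It reasoned that a shift of this kind in a neutral closed-shell molecule should be difficult, since the orbital phases along the allyl fragment would not suit both ends at once. Help from the lone pair on nitrogen and from the hydroxyl group was expected, yet the forecaster thought the climb would stay demanding. The forecaster argued that the hydroxyl group on C4 should ease the departure from C4 relative to the attachment at C1, so it expected the breaking bond to be the longer of the two. It thought that a bridging nitrogen could stretch only so much from either carbon before the structure would collapse to an ion pair. The forecaster judged that both ends should lie close in energy, so it expected a transition state that would be central.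

We turn to the calculation, geometry to start with. The new bond at the optimised saddle point shows an N9-C1 distance of 1.79 Å at the transition state, on its way to an N9-C1 distance of 1.46 Å at the product end of the path. For this contact, the blind forecast of 2.02 Å for N9-C1 at the transition state came out 0.23 Å too long. The old bond starts from a C4-N9 distance of 1.45 Å at the reactant end of the path and has reached a C4-N9 distance of 1.63 Å at the transition state. The forecast of 2.10 Å for C4-N9 came out 0.47 Å too long. The guess that the breaking bond would be the longer of the two does not hold: at the transition state it is the shorter.

Next we ask how much each bond has changed, and for that we need a convention: charges are IAO charges and bond orders are Wiberg bond orders in the IAO basis, at B3LYP-D3(BJ)/def2-SVP. In these terms N9-C1 stands at 62% of its change in bond order at the transition state, and C4-N9 stands at 25% of its change in bond order. We also note that on average the two forming and breaking bonds stand at 43% of their change in bond order. As to where the saddle point lies along the path, the blind forecast that the transition state would be central holds: the transition state is central.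

What remains on the board is the height of the climb. One sentence of bookkeeping comes before it: barriers are counted from the minimum at the reactant end of the path; unless something else is named they are given in electronic energy, in the gas phase, at M06-2X/def2-TZVP//B3LYP-D3(BJ)/def2-SVP. The two ends of the path are separated by a -0.1 kcal/mol reaction energy in electronic energy between the minima at the two ends of the path at M06-2X/def2-TZVP//B3LYP-D3(BJ)/def2-SVP in the gas phase. Between them the four-membered saddle point stands as a barrier in electronic energy above the minimum at the reactant end of the path at M06-2X/def2-TZVP//B3LYP-D3(BJ)/def2-SVP in the gas phase that comes to 67.9 kcal/mol. On that height, the blind forecast of 46.0 kcal/mol for the barrier in electronic energy above the minimum at the reactant end of the path at M06-2X/def2-TZVP//B3LYP-D3(BJ)/def2-SVP in the gas phase came out 21.9 kcal/mol too low.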